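`[Pd+:5]<-1(<-[P:4](c2ccccc2)(c2ccccc2)CCC[P:3]1(c1ccccc1)c1ccccc1)[CH2:6][CH2:1]c1nc(CCCC)n(Cc2ccc(cc2)/C=N/O)c1CO>>[PdH+:5]<-1<-2(<-[CH:1](=[CH2:6]2)c2nc(CCCC)n(Cc3ccc(/C=N/O)cc3)c2CO)<-[P:4](c2ccccc2)(c2ccccc2)CCC[P:3]1(c1ccccc1)c1ccccc1` How tall is the climb that carries H1 from C1 to Pd5, you ask? Walk the drawing from its far end. An oxime sits on a benzene ring, and at the opposite corner a methylene links that ring to a nitrogen of the imidazole. The imidazole carries a butyl chain on the carbon between its nitrogens and a hydroxymethyl group on the carbon beside the substituted nitrogen. The next ring carbon holds C1, which bears H1, and C1 is bonded to C6, the methylene carbon attached to Pd5. The step is a beta-hydride elimination at cationic palladium. The ligands on Pd5 at the start include bis(diphenylphosphino)propane. The source of both energies and geometries is a neural network potential named OrbMol v2. The drawing omits it, but at the start H1 and C1 are already held by Pd5, an agostic contact. By the drawing, Pd5-H1 forms, and C1-H1 breaks; C1 joins Pd5 as part of the bound alkene. The whole is a cation with one charge, computed without a counterion.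

The forecaster had a note on the starting form, the drawing and the kind of step, and no number. It reasoned that the agostic start had already paid much of the cost of bringing the hydrogen to the electron-poor metal, leaving a short slide of H1 from C1 to Pd5 and a shallow step with only a small barrier. It judged that the chelating diphosphine, wide in its bite and carrying bulky phenyl groups, held both phosphorus atoms firmly, crowded the remaining sites and, as a strong donor, supported the hydride, while the positive charge kept the metal hungry for the electrons of the carbon-hydrogen bond. It took H1 for a benzylic-type hydrogen and thought the developing double bond, conjugated with the imidazole, would lower the barrier slightly, though the ring's bulk hindered the approach of C1 and offset part of that gain. It gave the distant oxime and hydroxymethyl groups little weight, unless the latter steadied the start by contact and added slightly to the barrier. It placed the saddle point fairly late, with Pd5-H1 almost at hydride length and C1-H1 well stretched, given that an agostic bond was already somewhat stretched.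

Now to the answer. OrbMol v2 aims to copy ωB97M-V/def2-TZVPD, and a small network trained at that level on like steps corrected the electronic energies. Read the energies on this footing. Barriers start from the first minimum, as gas-phase electronic energy. H1 crosses a barrier that comes to 3.8 kcal/mol on its way to Pd5. The barrier rests on a single initial conformer. On the barrier the forecaster gave 4.0 kcal/mol, which is 0.2 kcal/mol too high. The end lies at -0.6 kcal/mol against the start, which counts as level. Electronic energies hold no zero-point energy, and a hydrogen moves in this step.

Follow H1 first. C1-H1 is 1.20 Å at the start and 1.66 Å at the saddle point. The guess of 1.50 Å for C1-H1 in the transition state proved 0.16 Å too short. Pd5-H1 goes from 1.59 Å in the transition state to 1.56 Å at the end. The guess for Pd5-H1 in the transition state, 1.60 Å, came out 0.01 Å too long. Turn then to the carbons. Pd5-C1 passes from 2.31 Å at the start to 2.26 Å at the transition state. Pd5-C6 moves from 2.03 Å at the start to 2.15 Å at the saddle point and to 2.31 Å at the end. At the start C6-C1 is 1.49 Å, at the transition state 1.41 Å, at the end 1.36 Å. Last come the phosphorus atoms. Pd5-P4 passes from 2.25 Å at the start to 2.33 Å at the saddle and to 2.37 Å at the end, while Pd5-P3 runs from 2.35 Å at the start to 2.30 Å at the saddle and to 2.26 Å at the end. At the start C6 stands across Pd5 from P3, at the end the former H1 from P4, and no rearranged form was computed. The angle C6-Pd5-P4 is 97° at the start, 97° at the saddle point and 92° at the end. Just this step of the cycle was computed.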